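What the forecaster had before it was a pair of drawn structures, the list of bonds that change, the method and the medium; what it lacked was any energy, any optimised geometry and any bond order. The reactant is `C[CH:3](O[C:7](N)=[O:9])[C:2](N)=O` and the product is `C[CH:3]1O[C:7]1(N)[O:9][C:2](N)=O`. Read as drawn, C3 carries a methyl group, the amide carbon C2 and an oxygen that links it to the carbamate carbon C7. In the product C3, that linking oxygen and C7 make up a three-membered ring, and C7 bears an amino group and O9. Two bonds form and one breaks. C3-C7 forms and closes the small ring. C2-O9 forms, so that the carbamoyl group ends up on oxygen. C3-C2 breaks. The double bond drawn for C7-O9 drops to a single bond. The reacting atoms C3, C7, O9 and C2 form a ring of four atoms at the transition state.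

From these structures the forecaster reasoned that every part of the change should be hard. It thought that the amide carbon would be a poor target for attack because its nitrogen donates into the carbonyl group. It reasoned that the carbamate oxygen would be a weak nucleophile. The forecaster argued that the breaking carbon-carbon bond would have nothing to push it apart, and that the ring closure would destroy the conjugation of the carbamate group. The forecaster concluded that the barrier should be very high. It inferred that the transition state should be late, with both forming bonds already advanced. The oxygen attack was expected to lead the motion, so the forecaster guessed the new carbon-oxygen contact to be slightly the shorter of the two forming bonds.

The geometry of the saddle point comes before any energy. Its character as a saddle point rests on a single imaginary frequency of 473i cm-1. For the ring-closing contact the optimised structure has C3-C7 measuring 2.08 Å at the transition state, and the forecast of 2.05 Å for C3-C7 was 0.03 Å too short, which counts as a hit. The bond from the migrating carbon to oxygen is the next to ask about: here the saddle point shows C2-O9 measuring 1.48 Å, against C2-O9 measuring 1.36 Å at the product end of the path. The blind forecast of 1.95 Å for C2-O9 at the transition state was 0.47 Å too long. The breaking bond completes the four-membered array, with C3-C2 measuring 2.48 Å set beside C3-C2 measuring 1.55 Å at the reactant end of the path.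

Lengths alone do not say how far each bond has come, and for that a convention is needed: by bond order is meant the Wiberg bond order in the IAO basis, by charge the IAO charge, at B3LYP-D3(BJ)/def2-SVP. In these terms C3-C7 stands at 24% of its change in bond order at the transition state, while C2-O9 stands at 74% of its change in bond order. C3-C2 stands at 81% of its change in bond order. The drawn double bond appears as C7-O9 with a bond order of 1.09. The calculation further states that along the path C3-C2 changes before C3-C7 and that along the path the bonds change in one stage. The degree to which the changes keep pace is expressed by a synchronicity of 0.70 at the transition state. Over the whole set, the three forming and breaking bonds have made 60% of their change in bond order on average at the transition state. On the position of the saddle point along the path, the blind forecast that the transition state would be late does not hold: the saddle point is central.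

The charges on the two carbons of the breaking bond can be followed from one end of the path to the saddle point. The carbon that closes the ring has a charge of 0.05 e on C3 at the reactant end of the path and a charge of -0.27 e on C3 at the transition state. The migrating carbon has a charge of 0.42 e on C2 at the reactant end of the path and a charge of 0.57 e on C2 at the transition state.

There remains the question of how high the saddle point lies. The convention is this: barriers are counted from the minimum at the reactant end of the path; unless something else is named they are given in electronic energy, in the gas phase, at M06-2X/def2-TZVP//B3LYP-D3(BJ)/def2-SVP. The product side is described by a reaction energy in electronic energy between the minima at the two ends of the path at M06-2X/def2-TZVP//B3LYP-D3(BJ)/def2-SVP in the gas phase that comes to 30.3 kcal/mol. Two other functionals were applied to the same geometries; one yields a barrier in electronic energy above the minimum at the reactant end of the path at B3LYP-D3(BJ)/def2-SVP in the gas phase that comes to 92.7 kcal/mol. The second yields a barrier in electronic energy above the minimum at the reactant end of the path at ωB97M-V/def2-TZVP//B3LYP-D3(BJ)/def2-SVP in the gas phase that comes to 92.9 kcal/mol. The reference treatment of this discussion leads to a barrier in electronic energy above the minimum at the reactant end of the path at M06-2X/def2-TZVP//B3LYP-D3(BJ)/def2-SVP in the gas phase that comes to 94.4 kcal/mol. The blind forecast of 55.0 kcal/mol for the barrier in electronic energy above the minimum at the reactant end of the path at M06-2X/def2-TZVP//B3LYP-D3(BJ)/def2-SVP in the gas phase was 39.4 kcal/mol too low.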